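In `C[N+:3](C)(C)[N-:6][C:9](=[O:2])[CH2:4]c1ccccc1F>>C[N:3](C)C.Fc1ccccc1[CH2:4][N:6]=[C:9]=[O:2]`, C4-N6 forms. C4-C9 breaks, and N6-N3 breaks. On the left, N3 carries three methyl groups and a formal positive charge, and it is joined to N6, which carries a formal negative charge. N6 is also bound to the acyl carbon C9, and C9 holds O2 and the methylene carbon C4, whose other neighbour is the fluorinated benzene ring. On the right, N3 stands in the neutral amine `CN(C)C`, and the ring and C4 stand in `[O:2]=[C:9]=[N:6][CH2:4]c1ccccc1F`, where C4 is attached to N6. C9-N6 rises to a double bond in that drawing. As drawn, from left to right, this step is a Curtius-type rearrangement of an N-acyl aminimide, the carbon group passing from the acyl carbon to nitrogen as the tertiary amine leaves.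

The saddle point between these two sides and the minima on both sides were optimised at B3LYP-D3(BJ)/def2-SVP, and every other level in this discussion is a single point on those geometries. How high is the barrier of this step at each level, what reaction energy stands beside it, and by how much does each single point differ from the level of the optimisation? Here the level is B3LYP-D3(BJ)/def2-SVP in the gas phase, energies are told in electronic energy and a barrier is measured from the reactant at its lowest located minimum, save where something else is named. For the structures as optimised, the calculation gives a barrier of 31.2 kcal/mol at B3LYP-D3(BJ)/def2-SVP in the gas phase, in electronic energy, above the reactant at its lowest located minimum. In the direction drawn, the step comes with a reaction energy of -15.5 kcal/mol at B3LYP-D3(BJ)/def2-SVP in the gas phase, in electronic energy, between the separate, relaxed molecules of the two sides.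

The second level pairs the basis set of the optimisation with another functional. Its single point yields a barrier of 39.0 kcal/mol at ωB97X-D/def2-SVP//B3LYP-D3(BJ)/def2-SVP in the gas phase, in electronic energy, above the reactant at its lowest located minimum. For the step as a whole, this single point yields a reaction energy of -15.2 kcal/mol at ωB97X-D/def2-SVP//B3LYP-D3(BJ)/def2-SVP in the gas phase, in electronic energy, between the separate, relaxed molecules of the two sides. Going from B3LYP-D3(BJ)/def2-SVP to ωB97X-D/def2-SVP//B3LYP-D3(BJ)/def2-SVP, in electronic energy in the gas phase, raises the barrier, counted from the reactant at its lowest located minimum, by 7.8 kcal/mol.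

The third level has the functional of the second and a different basis set. Its single point yields a barrier of 36.5 kcal/mol at ωB97X-D/6-311+G(d,p)//B3LYP-D3(BJ)/def2-SVP in the gas phase, in electronic energy, above the reactant at its lowest located minimum. For the step as a whole, the corresponding entry is a reaction energy of -14.3 kcal/mol at ωB97X-D/6-311+G(d,p)//B3LYP-D3(BJ)/def2-SVP in the gas phase, in electronic energy, between the separate, relaxed molecules of the two sides. Going from B3LYP-D3(BJ)/def2-SVP to ωB97X-D/6-311+G(d,p)//B3LYP-D3(BJ)/def2-SVP, in electronic energy in the gas phase, raises the barrier, counted from the reactant at its lowest located minimum, by 5.3 kcal/mol.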